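`O=[C:8]1[CH2:5]/[C:4](=C/OC(F)(F)F)[O:6]1>>O=[C:8]=[O:6].FC(F)(F)OC=[C:4]=[CH2:5]`

`C[Si](C)(C)C/C=[C:4]1/[CH2:5][C:8](=O)[O:6]1>>C[Si](C)(C)CC=[C:4]=[CH2:5].O=[C:8]=[O:6]`

The two reactions drawn here belong to one class: read from left to right, each is a loss of carbon dioxide from a 4-alkylidene beta-lactone to an allene.

Both reactions share one core. Each starting material has a four-membered ring of C4, C5, O6 and C8. C8 is the carbonyl carbon, C5 the ring methylene, O6 the ring oxygen, and C4 the ring carbon with a double bond out to a carbon outside the ring that bears one hydrogen. In both reactions two bonds break, C5-C8 and O6-C4, and no new bond forms between atoms that were apart. C5-C4 rises to a double bond, and so does C8-O6. The ring is gone in the products: C8 and its two oxygens make carbon dioxide, while C5 and C4 become two of the three carbons of an allene. One group is changed, and it sits on the alkene carbon outside the ring. That carbon is next to C4, so the group is on a neighbour of a reacting atom. In the trifluoromethoxy member the group is attached through its oxygen. In the (trimethylsilyl)methyl member it is attached through a methylene carbon that bears the silicon. In each allene the group stands on the end carbon opposite C5.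

For either member a barrier is the height above the reactant at its lowest located minimum; at 1.0 kcal/mol or less a gap counts as too close to call; the numbers compared are barriers at B3LYP-D3(BJ)/def2-SVP in the gas phase; both kinds of energy rest on the geometries computed at B3LYP-D3(BJ)/def2-SVP, and the harmonic frequencies are computed there too; for the free energies every molecule counts as an ideal gas at 1 atm and 298.15 K.

For the trifluoromethoxy member the barrier in electronic energy is 54.5 kcal/mol, for the (trimethylsilyl)methyl member it is 43.4 kcal/mol; between the two lies a gap of 11.1 kcal/mol, the (trimethylsilyl)methyl member being the lower.

In free energy the calculation gives 50.7 kcal/mol for the trifluoromethoxy member and 40.3 kcal/mol for the (trimethylsilyl)methyl member; the (trimethylsilyl)methyl member's is the lower by 10.4 kcal/mol.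

The trifluoromethoxy member's barrier moves by -3.8 kcal/mol from electronic energy to free energy, the (trimethylsilyl)methyl member's by -3.1 kcal/mol; taken as the (trimethylsilyl)methyl member's barrier less the trifluoromethoxy member's, the gap is -11.1 kcal/mol in electronic energy and -10.4 kcal/mol in free energy, a move of 0.7 kcal/mol.

Over 59 counted pairs, made of 50 reactions of this class, a gap moves by 0.6 kcal/mol in the median where a barrier moves by 4.0 kcal/mol (sizes alone), and by 0.8 kcal/mol or less in eight pairs of ten; 42 of the pairs have a gap that is called in electronic energy: in free energy the order is kept in 38 of these, turned round in none and too close to call in 4; the count takes in this pair too.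

With a further pair of the class in view, take the gap in electronic energy as the estimate of the gap in free energy, usually to within 0.8 kcal/mol; a barrier by itself moves by 4.0 kcal/mol in the median, at least twice as far as a gap (0.6 kcal/mol); the 0.8 kcal/mol comes from the spread of the gaps' moves and says nothing of the error of the harmonic treatment.

This pair's gap moves by 0.7 kcal/mol, within the allowance of 0.8 kcal/mol; the order of the two holds, with the (trimethylsilyl)methyl member the lower in electronic energy as in free energy.

How often such an estimate holds was counted on some computed cases of the class; for further cases it may hold less often.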